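`CC(C)(C)O[C:5]1=[C:4](C)[CH2:7][N:2]=[N:8][CH2:1]1`

The ring carries two substituents, and both sit on its carbon-carbon double bond: a tert-butoxy group on C5 and a methyl group on C4. C5 is also bonded to the methylene C1, and C4 to the methylene C7. These two methylene carbons are bonded to N8 and N2, and a double bond joins the two nitrogens. The reaction as drawn is `CC(C)(C)O[C:5]1=[C:4](C)[CH2:7][N:2]=[N:8][CH2:1]1>>CC(C)(C)O[C:5]([C:4](C)=[CH2:7])=[CH2:1].[N:8]#[N:2]`.

As drawn, from left to right, this step is a retro-Diels-Alder loss of dinitrogen from a 3,6-dihydropyridazine to a diene.

Which bonds have to change? C1-N8 and C7-N2 break. C1-C5 rises to a double bond, and so does C4-C7. C5-C4 drops to a single bond, and N2-N8 rises to a triple bond. The two nitrogens leave as dinitrogen, and the open chain keeps the tert-butoxy group on C5 and the methyl group on C4.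

Two things remain open. How high is the saddle point between these two sides, and how far does that number differ from one level to the next?

The saddle point and the minima on both sides were optimised at B3LYP-D3(BJ)/def2-SVP, and every other level here is a single point on those geometries. Barriers are counted from the reactant at its lowest located minimum; unless something else is named they are given in electronic energy, in the gas phase, at B3LYP-D3(BJ)/def2-SVP. On this footing the step has a barrier of 11.1 kcal/mol in electronic energy above the reactant at its lowest located minimum at B3LYP-D3(BJ)/def2-SVP in the gas phase. The whole step comes with a -30.7 kcal/mol reaction energy in electronic energy between the separate, relaxed molecules of the two sides at B3LYP-D3(BJ)/def2-SVP in the gas phase.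

What does M06-2X/def2-TZVP give? The calculation yields a barrier of 12.9 kcal/mol in electronic energy above the reactant at its lowest located minimum at M06-2X/def2-TZVP//B3LYP-D3(BJ)/def2-SVP in the gas phase. For the whole step there is a -36.8 kcal/mol reaction energy in electronic energy between the separate, relaxed molecules of the two sides at M06-2X/def2-TZVP//B3LYP-D3(BJ)/def2-SVP in the gas phase. Set against B3LYP-D3(BJ)/def2-SVP, M06-2X/def2-TZVP//B3LYP-D3(BJ)/def2-SVP raises the barrier, counted from the reactant at its lowest located minimum, by 1.8 kcal/mol, both in electronic energy in the gas phase.

Next comes a second functional on the same basis set: what does ωB97M-V/def2-TZVP give? The saddle point now stands at a barrier of 13.9 kcal/mol in electronic energy above the reactant at its lowest located minimum at ωB97M-V/def2-TZVP//B3LYP-D3(BJ)/def2-SVP in the gas phase. The two sides are separated by a -35.9 kcal/mol reaction energy in electronic energy between the separate, relaxed molecules of the two sides at ωB97M-V/def2-TZVP//B3LYP-D3(BJ)/def2-SVP in the gas phase. Set against B3LYP-D3(BJ)/def2-SVP, ωB97M-V/def2-TZVP//B3LYP-D3(BJ)/def2-SVP raises the barrier, counted from the reactant at its lowest located minimum, by 2.8 kcal/mol, both in electronic energy in the gas phase.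

One level remains, and it carries the basis set of the level at which the geometries were found. What comes out at ωB97X-D/def2-SVP? Here the step has a barrier of 16.9 kcal/mol in electronic energy above the reactant at its lowest located minimum at ωB97X-D/def2-SVP//B3LYP-D3(BJ)/def2-SVP in the gas phase. The whole step comes with a -28.0 kcal/mol reaction energy in electronic energy between the separate, relaxed molecules of the two sides at ωB97X-D/def2-SVP//B3LYP-D3(BJ)/def2-SVP in the gas phase. Set against B3LYP-D3(BJ)/def2-SVP, ωB97X-D/def2-SVP//B3LYP-D3(BJ)/def2-SVP raises the barrier, counted from the reactant at its lowest located minimum, by 5.8 kcal/mol, both in electronic energy in the gas phase.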